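`CC(C)/[CH:5]=[S+:4]/[O-:2].C/[CH:9]=[CH:8]\C=O`

Two bonds have to be made here, C5-C8 and O2-C9, and none has to be broken outright, as you can see in the reaction as drawn: `CC(C)/[CH:5]=[S+:4]/[O-:2].C/[CH:9]=[CH:8]\C=O>>CC(C)[C@H:5]1[S:4][O:2][C@@H:9](C)[C@H:8]1C=O`. The step drawn here, read from left to right, is a 1,3-dipolar cycloaddition of a sulfine (a thiocarbonyl oxide) to an alkene.

What are the two molecules? Take the sulfine first, `CC(C)/[CH:5]=[S+:4]/[O-:2]`. Its carbon, C5, carries one hydrogen and an isopropyl group, and it is drawn doubly bonded to S4. S4 has the positive formal charge, and O2, singly bonded to S4, has the negative one. The isopropyl group and O2 are drawn trans across the C5-S4 double bond.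

Now the alkene, `C/[CH:9]=[CH:8]\C=O`. Its double bond joins C8 and C9. What sits on those two carbons? C9 carries a methyl group and one hydrogen, and C8 carries a formyl group and one hydrogen. The methyl and formyl groups are drawn cis across the C8-C9 double bond.

Which atoms meet? C5 of the sulfine joins C8 of the alkene, and O2 of the sulfine joins C9. The carbon with the isopropyl group thus becomes the neighbour of the carbon with the formyl group, and the oxygen lands on the carbon with the methyl group. And the two double bonds? C5-S4 drops to a single bond, and C8-C9 drops to a single bond.

What do you get? You get `CC(C)[C@H:5]1[S:4][O:2][C@@H:9](C)[C@H:8]1C=O`, a ring of five atoms with no formal charges, in which S4 is bonded to C5 and O2. C5, C8 and C9 are drawn as stereocentres, and each keeps its hydrogen and its group.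

The geometries come from B3LYP-D3(BJ)/def2-SVP; the barriers, electronic energies in the gas phase, count from the separated molecules. From B3LYP-D3(BJ)/def2-SVP to B3LYP-D3(BJ)/def2-TZVP this step's barrier goes from 3.2 kcal/mol to 12.0 kcal/mol: by +8.8 kcal/mol. Its class, 423 steps computed alike, has a median of +9.3 kcal/mol for that change, with eight of ten from +7.8 kcal/mol to +11.0 kcal/mol: this step lies inside that span. The barrier at B3LYP-D3(BJ)/def2-SVP with the class's median added came within 1.7 kcal/mol of the barrier at B3LYP-D3(BJ)/def2-TZVP in eight of ten or more of these steps: allow for as much on a next step of the class. Tried on this step: 12.5 kcal/mol expected, 12.0 kcal/mol found at B3LYP-D3(BJ)/def2-TZVP: off by 0.5 kcal/mol, inside the allowance.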